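Faced with `COC[c:3]1o[cH:4][cH:2][cH:7]1.C[N:8]=[O:9]>>COC[C@@:3]12O[C@@H:4]([CH:2]=[CH:7]1)[O:9][N:8]2C`, the forecaster thought of the five-membered ring as the diene and of the nitrogen-oxygen double bond as the unit adding across it. The step drawn here, read from left to right, is a hetero-Diels-Alder reaction of a diene with a heterodienophile. Partner A is `COC[c:3]1[cH:7][cH:2][cH:4]o1`, which bears C2, C3, C4 and C7, and partner B is `C[N:8]=[O:9]`, which bears N8 and O9.

What can be read off the drawing? C3 carries the methoxymethyl group and C4 carries a hydrogen, and both are joined to the ring oxygen. Two bonds form, C3-N8 and C4-O9. As drawn, C7-C2 rises to a double bond, and C3-C7, C2-C4 and N8-O9 each drop to a single bond. Three things then have to be known: how long the two new bonds are at the transition state, how high the barrier is, and where the transition state sits on the path.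

The forecaster reasoned that C3 would end up as a fully substituted centre, so attack there should be the harder one. It thought the larger and less electronegative nitrogen end should lag in its bond to carbon. The forecaster expected C4-O9 to be the shorter bond at the transition state, and it expected C3-N8 to stay long. For the barrier, the forecaster judged partner B a strongly electrophilic dienophile with a low-lying empty orbital. It thought the alkyl group on partner A would raise the donor orbital of the diene. Both effects should keep the barrier down. Against this, partner A would have to give up aromatic stabilisation and distort toward the bridged product. The forecaster reasoned from this balance to a figure for the barrier. The forecaster concluded that a reactive dienophile and partly formed bonds would place the transition state at the centre of the path.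

What, then, is the length of the bond at the substituted carbon? The optimised structure has C3-N8 at 1.69 Å at the transition state. The forecast of 2.30 Å for C3-N8 came out 0.61 Å too long. The second new bond closes at the other end of the ring, and the calculation has C4-O9 at 2.04 Å. The forecast of 2.02 Å for C4-O9 came out 0.02 Å too short, which counts as a hit. What do the finished bonds measure? The path ends with C3-N8 at 1.51 Å at the product end of the path and C4-O9 at 1.44 Å.

Length is one measure, and bonding is another. By bond order is meant the Wiberg bond order in the IAO basis, by charge the IAO charge, at B3LYP-D3(BJ)/def2-SVP. How far has each new bond come? The calculation assigns a C3-N8 bond order of 0.68 at the transition state and a C4-O9 bond order of 0.38. C3-N8 has covered 74% of the way to its product bond order, and C4-O9 has covered 41% of the way to its product bond order. The two forming bonds have made 57% of their change in bond order on average. The blind forecast that the transition state would be central holds: this is a central transition state. And the bonds of the old skeleton? The ring carries a C7-C2 bond order of 1.55 at the transition state, a C3-C7 bond order of 1.09 and a C2-C4 bond order of 1.30, and the dienophile keeps an N8-O9 bond order of 1.29. Is there any halt along the way? Along the path the bonds change in one stage, with a synchronicity of 0.71 at the transition state.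

Which way does charge travel? Partner A has given up 0.29 e of charge at the transition state, and partner B has taken up 0.29 e of charge at the transition state. On O9 the path runs from -0.24 e on O9 at the reactant end of the path to -0.38 e on O9 at the transition state. Which pair of frontier orbitals faces the narrower gap? The gap from the HOMO of partner A to the LUMO of partner B at B3LYP-D3(BJ)/def2-SVP, 3.9 eV, is smaller than the gap from the HOMO of partner B to the LUMO of partner A at B3LYP-D3(BJ)/def2-SVP, 6.3 eV.

Now the energies. What follows is electronic energy at PBE0-D3(BJ)/def2-TZVP on geometries from B3LYP-D3(BJ)/def2-SVP in the gas phase wherever nothing else is named, with each barrier counted from the separated molecules. Between the two ends of the step lies a reaction energy of -7.5 kcal/mol in electronic energy between the separate, relaxed molecules of the two sides at PBE0-D3(BJ)/def2-TZVP//B3LYP-D3(BJ)/def2-SVP in the gas phase. What does the climb consist of? The 30.2 kcal/mol of electronic energy to distort partner A, the 8.3 kcal/mol of electronic energy to distort partner B and the electronic interaction energy of -27.2 kcal/mol between them add up to the barrier of 11.3 kcal/mol in electronic energy above the separated molecules at B3LYP-D3(BJ)/def2-SVP in the gas phase. The last figure for the climb is a barrier of 11.9 kcal/mol in electronic energy above the separated molecules at PBE0-D3(BJ)/def2-TZVP//B3LYP-D3(BJ)/def2-SVP in the gas phase. The blind forecast of 14.0 kcal/mol for the barrier in electronic energy above the separated molecules at PBE0-D3(BJ)/def2-TZVP//B3LYP-D3(BJ)/def2-SVP in the gas phase came out 2.1 kcal/mol too high.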